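`N[N:5]=[C:1]=O.N[CH:6]=[O:8]`

Notes to self: the ring in which the bonds change has four atoms at the saddle point, N5, C1, O8 and C6, and the reaction as drawn is `N[N:5]=[C:1]=O.N[CH:6]=[O:8]>>N[N:5]1[C:1](=O)[O:8][CH:6]1N`. The bonds that change in this step: a carbon-nitrogen bond forms, a carbon-oxygen bond forms, a carbon-nitrogen double bond becomes a single bond and a carbon-oxygen double bond becomes a single bond; the members of its class, steps that start from two molecules, drawn from a public data set and recomputed here, share this pattern. Membership goes by the changing bonds and by which of them share an atom, not by what else the molecules bear; the largest member has 9 non-hydrogen atoms. One molecule is amino isocyanate: N5 carries an amino group and a double bond to C1, and C1 carries, besides that bond, a double bond to its own oxygen. The other is formamide: C6 carries an amino group, one hydrogen and a double bond to O8. The nitrogen of the isocyanate bonds to the carbon of formamide: N5-C6 forms. The oxygen of formamide bonds to the central carbon of the isocyanate: C1-O8 forms. C6-O8 drops to a single bond, and N5-C1 drops to a single bond. Each molecule gives one double-bonded pair of atoms to the new ring: N5 and C1 from the isocyanate, C6 and O8 from formamide. In the product, O8 bridges C1 and C6 and N5 is bonded to both carbons; C1 is a carbonyl carbon between N5 and O8, and C6 is a saturated carbon bearing its amino group and hydrogen. The two barriers told here count from the separated molecules; in this class two molecules meet at the saddle point; all at B3LYP-D3(BJ)/def2-SVP in the gas phase, the geometries and harmonic frequencies too. At absolute zero the vibrations still hold energy, the zero-point energy; its change up to the saddle point corrects the electronic barrier. This step's barrier goes from 18.2 kcal/mol in electronic energy to 20.1 kcal/mol with zero-point energy: by +1.9 kcal/mol. Four in five of 46 counted steps of the class show a correction from +0.9 kcal/mol to +2.3 kcal/mol, median +1.6 kcal/mol; this step's correction lies inside that range. A margin of 0.7 kcal/mol around the electronic barrier plus 1.6 kcal/mol took in at least four in five of these steps: keep it for a further step. 18.2 kcal/mol plus 1.6 kcal/mol makes 19.8 kcal/mol; computed: 20.1 kcal/mol; the gap, 0.3 kcal/mol, lies inside the margin.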